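Notes to self, reading the groups off the drawing: `CCC(=O)/[C:1](=[CH:3]/[N-:9][N+:2]#[C:7]C)[CH3:8]>>CCC(=O)[C:1](/[CH:3]=[N:9]\[N:2]=[CH:7]\C)=[CH2:8]`. C1 carries the methyl carbon C8 and a propanoyl group, and it is double-bonded to C3. C3 bears one hydrogen and N9. N9 has the formal minus charge and is joined to N2, which has the formal plus charge. N2 is triple-bonded to C7, and C7 bears a methyl group.

The step drawn here, read from left to right, is a [1,6] shift of hydrogen from a methyl group, cis to the dipole on the far carbon of the vinyl group, to the nitrile carbon of an N-vinyl nitrile imine, giving an azine. This shift is one of two rival steps of this nitrile imine, and this calculation does not show it to beat the other, ring closure to a 4H-pyrazole.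

H8 sits on C8 in the reactant and on C7 in the product. The H8-C8 bond breaks and the H8-C7 bond forms. The chain between those two carbons runs C8, C1, C3, N9, N2, C7. Along it, C8-C1 rises to a double bond, C1-C3 drops to a single bond, C3-N9 rises to a double bond, and N2-C7 goes from a triple to a double bond. What is new in `[CH2:8]=[C:1](/[CH:3]=[N:9]\[N:2]=[CH:7]\C)C(=O)CC`: a methylene end at C8, a hydrogen on C7 beside its methyl group, and no formal charges anywhere.

Counted from the reactant at its lowest located minimum: electronic energies, gas phase, geometries from B3LYP-D3(BJ)/def2-SVP throughout. This step's barrier reads 24.6 kcal/mol at B3LYP/def2-SVP and 23.2 kcal/mol at B3LYP-D3(BJ)/def2-SVP, a move by -1.4 kcal/mol. Among the 99 steps of its class computed alike the median move is -2.5 kcal/mol; between -3.3 kcal/mol and -0.9 kcal/mol lie eight of ten: this step lies inside that span. What carries over to a next step computed alike is the barrier at B3LYP/def2-SVP plus the class's median, with an allowance of 1.6 kcal/mol, as an estimate of the barrier at B3LYP-D3(BJ)/def2-SVP: in the class itself that held for eight of ten or more of the steps. This step's own barriers, 24.6 kcal/mol at B3LYP/def2-SVP and 23.2 kcal/mol at B3LYP-D3(BJ)/def2-SVP, differ by 1.4 kcal/mol; once the median is added the distance is 1.1 kcal/mol (the sum: 22.1 kcal/mol): within the allowance. The 99 steps counted do not include this step.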